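`C=[CH:8][NH:4][C:3](ON)=[O:9]`

What stands on the reacting atoms? The reactant `C=[CH:8][NH:4][C:3](=O)[O:6]N` has a vinyl group bonded through C8 to the nitrogen N4, which also carries one hydrogen. N4 is bonded to the central carbon C3. C3 holds two oxygens: the doubly bonded O9 and the singly bonded O6, and O6 bears an amino group.

Which bonds change in each channel? In both, the vinyl carbon C8 is bonded to N4 in the reactant and to an oxygen in the product, and the reacting atoms form a ring of four atoms at the saddle point. In channel 1, written `C=[CH:8][NH:4][C:3](=O)[O:6]N>>O=[C:3]=[NH:4].C=[CH:8][O:6]N`, C8-O6 forms, N4-C8 breaks and C3-O6 breaks, so two molecules result, `N=C=O` and `C=CON`. In channel 2, written `C=[CH:8][NH:4][C:3](ON)=[O:9]>>[H]/[N:4]=[C:3](\ON)[O:9][CH:8]=C`, C8-O9 forms and C8-N4 breaks. There the product is one molecule, `[H]/[N:4]=[C:3](\ON)[O:9][CH:8]=C`, in which C3 is doubly bonded to N4 and singly bonded to O9.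

What would one expect from the structures alone? The forecaster reasoned that a vinyl carbon should migrate only through a tight ring, so that both barriers should be high. For channel 2 it reasoned that the product would give up the stabilisation of the amide unit and should therefore stand clearly above the reactant. For channel 1 the forecaster argued that the amino group on O6 should weaken the bond from C3 to that oxygen and should make it a competent leaving group. It thought that the new cumulated double bond of the small fragment would help as well, and that the two products should stand close to the reactant in energy. The forecaster expected that channel 1 would have the lower barrier, by a moderate margin.

What do bond orders and charges mean in what comes next? Here charges are IAO charges and bond orders are Wiberg bond orders in the IAO basis, at B3LYP-D3(BJ)/def2-SVP on the data set's geometries.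

Where does each saddle point stand between its two sides? For the first channel, on average the three forming and breaking bonds stand at 49% of their change in bond order at the transition state of channel 1. For the second, on average the two forming and breaking bonds stand at 53% of their change in bond order at the transition state of channel 2. The calculation finds that the transition state is central in both channels.

How evenly do the bonds share the change? Among the breaking bonds, N4-C8 is further along than C3-O6 at the transition state of channel 1. Over all changing bonds, the synchronicity at the transition state of channel 2, 0.93, is larger than that at the transition state of channel 1, 0.87.

Where does the charge sit? On the atoms common to both rings, the two channels are about the same in the charge on C8 and the charge on N4, all at the transition state. The receiving oxygens differ: the calculation gives a charge of -0.21 e on O6 at the transition state of channel 1, beside a charge of 0.53 e on C3. For the carbonyl oxygen it gives a charge of -0.45 e on O9 at the transition state of channel 2.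

How are the energies counted? From here on, energies are given in electronic energy at B3LYP-D3/TZVP in the gas phase, unless something else is named, and a barrier is counted from the reactant as the data set optimised it on its own. The energies are the RGD1 data set's own, at B3LYP-D3/TZVP; the set assigned each saddle point to its reaction with a trained classifier and reports no path followed from any of them at a DFT level; bond orders and charges are ours, at B3LYP-D3(BJ)/def2-SVP on the data set's geometries.

How do the two product sides compare? The calculation finds that the reaction energy in electronic energy at B3LYP-D3/TZVP in the gas phase (between the molecules of the two sides, each as the data set optimised it on its own) on channel 1, 22.7 kcal/mol, is lower than that on channel 2, 30.4 kcal/mol. At this level and counted in this way, the two products of channel 1 stand higher above the reactant than the forecaster expected.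

How high are the barriers? On the two barriers: the blind forecast that channel 1 would have the lower barrier does not hold: the barrier in electronic energy at B3LYP-D3/TZVP in the gas phase (above the reactant as the data set optimised it on its own) on channel 1, 80.3 kcal/mol, is higher than that on channel 2, 76.1 kcal/mol. In the calculation, the barrier in electronic energy at B3LYP-D3/TZVP in the gas phase (above the reactant as the data set optimised it on its own) of channel 2 lies 4.2 kcal/mol below that of channel 1. On the size of the gap: the blind forecast of 7.0 kcal/mol for the gap by which channel 1 would lie below the other, both barriers taken in electronic energy at B3LYP-D3/TZVP in the gas phase (above the reactant as the data set optimised it on its own), came out 11.2 kcal/mol too large. By these barriers, channel 2 is favoured over channel 1, of the channels that the data set holds from this reactant.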